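Notes for later. Reactant end of the path, two partners, all bonds as drawn: `CC(C)/[CH:3]=[S+:6]/[O-:8].CCS[CH:9]=[CH2:4]>>CCS[C@@H:9]1[C@H:3](C(C)C)[S:6][O:8][CH2:4]1`. As drawn, from left to right, this step is a 1,3-dipolar cycloaddition of a sulfine (a thiocarbonyl oxide) to an alkene. This sulfine has two forms, and this step starts from the one with the larger group on carbon across from the oxygen; its barrier and reaction energy count from that form alone.

Read the left side atom by atom. In the sulfine, C3 carries an isopropyl group and one hydrogen and is double-bonded to S6. S6 bears the formal plus charge and is singly bonded to O8, which bears the formal minus charge. C3, S6 and O8 make up the three-atom unit of this partner. In the alkene, C9 carries the ethylthio group through its sulfur, and C4 is the methylene end, double-bonded to C9.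

Now the right side. C3 is joined to C9 and O8 is joined to C4, so the two ends of the three-atom unit have picked up the two alkene carbons. That closes a ring of five atoms: C3, S6, O8, C4, C9. The isopropyl group stays on C3 and the ethylthio group stays on C9, on neighbouring ring carbons, and the formal charges on S6 and O8 are gone.

Two bonds form, C3-C9 and O8-C4. C3-S6 drops to a single bond, and C9-C4 drops to a single bond. The ethylthio group is the reference group for the shape of the transition state, which is endo. Two things are open: where the transition state lies on the path, and whether the two new bonds change together or one after the other.

The setting, unless another is named: electronic energy, B3LYP-D3(BJ)/def2-SVP, the gas phase, with a barrier measured from the complex of the two partners. Charges are IAO charges and bond orders are Wiberg bond orders in the IAO basis.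

Watch C3-C9 and O8-C4 along the path. 4% into the stretch of the path in which the bonds change, the electronic energy at B3LYP-D3(BJ)/def2-SVP in the gas phase stands at 8.9 kcal/mol above the complex of the two partners; C3-C9 is 2.69 Å long (bond order 0.05), O8-C4 is 2.51 Å long (0.07).

Where along the path do C3, C9, O8 and C4 reach the transition state? The transition state comes at 49% of the stretch of the path in which the bonds change. Judged by how far the bond changes have come, the transition state is early. The climb to the transition state of C3, C9, O8 and C4 comes to a 21.1 kcal/mol barrier at B3LYP-D3(BJ)/def2-SVP in the gas phase, in electronic energy, above the complex of the two partners, and beside it stands a 28.2 kcal/mol barrier at ωB97M-V/def2-TZVP//B3LYP-D3(BJ)/def2-SVP in the gas phase, in electronic energy, above the complex of the two partners.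

Which of C3-C9 and O8-C4 has come further at the transition state? At the transition state, C3-C9 and O8-C4 are about equally far along. Do C3-C9 and O8-C4 change together or one after the other? Along the path C3-C9 and O8-C4 change together. C3-C9 reaches half of its change at 56% of the stretch of the path in which the bonds change, and O8-C4 reaches half of its change at 56% of that stretch. The path runs in one stage.

Now C3-C9 and O8-C4 once more. 97% into the stretch of the path in which the bonds change, the electronic energy at B3LYP-D3(BJ)/def2-SVP in the gas phase stands at 14.9 kcal/mol below the complex of the two partners; C3-C9 is 1.71 Å long (bond order 0.92), O8-C4 is 1.55 Å long (0.90).

At 97% of that stretch the path is not yet at its end: the energy there lies 14.1 kcal/mol above the minimum at the product end of the path. For the whole step, the calculation gives a -29.0 kcal/mol reaction energy at B3LYP-D3(BJ)/def2-SVP in the gas phase, in electronic energy, between the minima at the two ends of the path. A basis as small as def2-SVP describes oxidised sulfur poorly. B3LYP-D3(BJ)/def2-SVP puts this step's reaction energy too low: on the same geometries ωB97M-V/def2-TZVP gives -23.0 kcal/mol.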